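`c1ccc(O/[CH:4]=[CH:1]/[CH2:5][O:8][C:7]#[N:6])cc1`

A phenoxy group sits on C4 and a cyanate group, joined through O8, sits on C5 in the step drawn as `c1ccc(O/[CH:4]=[CH:1]/[CH2:5][O:8][C:7]#[N:6])cc1>>c1ccc(O[C@H:4]([N:6]=[C:7]=[O:8])[CH:1]=[CH2:5])cc1`. The step drawn here, read from left to right, is a [3,3]-sigmatropic rearrangement of an allylic cyanate or thiocyanate to an isocyanate or isothiocyanate.

The reactant `[N:6]#[C:7][O:8][CH2:5]/[CH:1]=[CH:4]/Oc1ccccc1` holds the reacting atoms in an open chain of six: N6, C7, O8, C5, C1 and C4, in that sequence. N6 is the terminal nitrogen of the cyano group, joined to C7 by a triple bond, and C7 is bonded to O8. O8 is attached to the methylene carbon C5, which carries two hydrogens and has a single bond to C1. C1 and C4 each carry one hydrogen and share a double bond, drawn trans: the phenoxy oxygen on C4 and the carbon C5 on C1 stand on opposite sides of it. The phenyl ring hangs on that oxygen, and none of its bonds is among those that change.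

In the same step N6-C4 forms and O8-C5 breaks. C7-O8 rises to a double bond, and N6-C7 drops to a double bond. C5-C1 rises to a double bond, and C1-C4 drops to a single bond. At the saddle point the reacting atoms form a ring of six atoms.

In the product `[CH2:5]=[CH:1][C@@H:4]([N:6]=[C:7]=[O:8])Oc1ccccc1`, C4 is a new stereocentre, drawn with one configuration, and bears a hydrogen, the phenoxy oxygen, C1 and N6. C5 is now the methylene end of a vinyl group, and O8 is the terminal oxygen of an isocyanate group.

Gas phase, electronic energies, barriers from the reactant at its lowest located minimum; the geometries come from B3LYP-D3(BJ)/def2-SVP. This step's barrier reads 10.2 kcal/mol at B3LYP-D3(BJ)/def2-SVP and 7.7 kcal/mol at B3LYP-D3(BJ)/def2-TZVP, a move by -2.5 kcal/mol. Eight of ten of the 165 steps of its class computed alike show a move between -2.6 kcal/mol and -0.8 kcal/mol, with a median of -2.1 kcal/mol: this step lies inside that span. What to allow for on a next step of this class computed alike: 1.3 kcal/mol around the barrier at B3LYP-D3(BJ)/def2-SVP with the class's median added, as in eight of ten or more of these steps. Held against this step: the sum, 8.1 kcal/mol, lies 0.4 kcal/mol from the barrier at B3LYP-D3(BJ)/def2-TZVP, 7.7 kcal/mol: inside the allowance.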